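The formyl member: `C[C@H]1[C@H](C=O)[C@@H:7]2[C:4](=O)[O:8][C@H:9]1[CH:1]=[CH:3]2>>O=[C:4]=[O:8].C[C@H]1[C@H](C=O)[CH:7]=[CH:3][CH:1]=[CH:9]1`

The nitro member: `C[C@H]1[C@H]([N+](=O)[O-])[C@@H:7]2[C:4](=O)[O:8][C@H:9]1[CH:1]=[CH:3]2>>O=[C:4]=[O:8].C[C@H]1[C@H]([N+](=O)[O-])[CH:7]=[CH:3][CH:1]=[CH:9]1`

The pair shown is made of two reactions of a single class: each time, from left to right as drawn, a retro-Diels-Alder loss of carbon dioxide from the bicyclic adduct of a 2-pyrone and an alkene.

One group separates the two structures: the formyl member has a formyl group on a ring carbon, and at that same carbon the nitro member has a nitro group. On the left-hand side of each reaction stands a single bicyclic molecule. Its six-membered carbon ring contains C7, C3, C1 and C9, with a double bond between C3 and C1. A lactone bridge, made of C4 with its carbonyl oxygen and of O8, spans C7 and C9. On the right-hand side stand two molecules: carbon dioxide, which contains C4 and O8, and a six-membered carbon ring with two double bonds. In both members C7-C4 breaks and C9-O8 breaks. C7-C3 rises to a double bond, C1-C9 rises to a double bond, and C3-C1 drops to a single bond. O8-C4 rises to a double bond. The ring carbon that carries the changed group is bonded to C7 on both sides, and this places the group next to an atom whose bonds change.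

Gas phase and electronic energy are common to the four reaction energies; the four numbers rest on the structures optimised at B3LYP-D3(BJ)/def2-SVP; one definition serves both members: right-hand side less left-hand side, taken between the separate, relaxed molecules of the two sides; lower means more negative or less positive, and a lower member is named only where the two differ by more than 1.0 kcal/mol.

Taken at B3LYP-D3(BJ)/def2-SVP, the reaction energy is -3.7 kcal/mol in the formyl member's case and -5.1 kcal/mol in the nitro member's, so that the nitro member lies 1.4 kcal/mol lower.

The formyl member has a reaction energy of -2.5 kcal/mol at ωB97M-V/def2-TZVP, the nitro member one of -3.8 kcal/mol, so that the nitro member lies 1.3 kcal/mol lower.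

The nitro member's reaction energy less the formyl member's equals the energy of an exchange on paper, in which the nitro member's reaction runs forwards and the formyl member's backwards.

On going from B3LYP-D3(BJ)/def2-SVP to ωB97M-V/def2-TZVP the reaction energy of the formyl member shifts by +1.2 kcal/mol, the one of the nitro member by +1.3 kcal/mol; the difference between the two changes by 0.1 kcal/mol, from -1.4 kcal/mol to -1.3 kcal/mol.

In this class, where 115 pairs of 117 reactions are counted, signs aside, the median is 1.4 kcal/mol for a reaction energy's shift and 0.4 kcal/mol for a difference's change, and 0.7 kcal/mol bounds the change in eight pairs out of ten; ranking is possible at B3LYP-D3(BJ)/def2-SVP for 53 pairs: at ωB97M-V/def2-TZVP the ranking comes out the same in 46, opposite in none, too close to call in 7; the pairs counted for the class include this pair.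

On a further pair from this class, take the difference at ωB97M-V/def2-TZVP to be its value at B3LYP-D3(BJ)/def2-SVP: within 0.7 kcal/mol of that value eight times out of ten; the lower member stays the lower in 46 of 53 pairs that can be ranked; a difference changes by 0.4 kcal/mol in the median, a reaction energy on its own shifts by 1.4 kcal/mol: at least twice as much; agreement between the two settings is counted; the accuracy of either level is a separate matter.

Held against that rule, this pair's difference changes by 0.1 kcal/mol, within the rule's 0.7 kcal/mol; and the nitro member keeps the lower reaction energy from B3LYP-D3(BJ)/def2-SVP to ωB97M-V/def2-TZVP.

How often such an estimate holds was counted on some computed cases of the class; for further cases it may hold less often.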